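In the step `[N-:3]=[N+:5]=[O:2].COC[C:1](C(=O)OC)=[CH2:4]>>COC[C@@:1]1(C(=O)OC)[O:2][N:5]=[N:3][CH2:4]1`, which bonds between the labelled atoms have to be made and broken, and what barrier does the step carry? As drawn, from left to right, this step is a 1,3-dipolar cycloaddition of nitrous oxide to an alkene. O2-C1 and N3-C4 have to form, while O2-N5 and C1-C4 each drop to a single bond. Nitrous oxide `[N-:3]=[N+:5]=[O:2]` is a chain of three atoms with N5 in the middle; as drawn, N5 carries a formal positive charge, the end atom N3 carries a formal negative charge, and the other end atom O2 carries none. The alkene `COC[C:1](C(=O)OC)=[CH2:4]` has C4 as its methylene end. Its other alkene carbon, C1, carries a methoxymethyl group and a methyl ester group. In the product `COC[C@@:1]1(C(=O)OC)[O:2][N:5]=[N:3][CH2:4]1` a five-membered ring is new, with C1, O2, N5, N3 and C4 in turn; C1 now bears O2 beside C4 and its two groups and is a stereocentre, C4 is a methylene group bound to N3, and the formal charges are gone. Barriers from the separated molecules, in electronic energy, in the gas phase, on geometries optimised at B3LYP-D3(BJ)/def2-SVP. 22.4 kcal/mol at B3LYP-D3(BJ)/def2-SVP, 26.3 kcal/mol at B3LYP-D3(BJ)/def2-TZVP: this step's barrier moves by +3.9 kcal/mol between the two. In its class, 284 steps computed alike, the same change comes to +3.4 kcal/mol in the median and to between +3.0 kcal/mol and +4.0 kcal/mol in eight of ten: this step lies inside that span. For a next step computed alike expect the barrier at B3LYP-D3(BJ)/def2-TZVP within 0.6 kcal/mol of its barrier at B3LYP-D3(BJ)/def2-SVP plus the class's median: in eight of ten cases or more a counted step stayed within the allowance. The bare distance between this step's two barriers is 3.9 kcal/mol; counting the median in, the sum is 25.8 kcal/mol, the distance 0.5 kcal/mol: within the allowance. The 284 steps counted include this step.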